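Look at the groups that sit on the reacting atoms in `CC/[CH:6]=[N+:3](/C)[O-:1].FC(F)(F)[C:8]#[CH:9]>>CC[C@@H:6]1[N:3](C)[O:1][CH:9]=[C:8]1C(F)(F)F`. As drawn, from left to right, this step is a 1,3-dipolar cycloaddition of a nitrone to an alkyne. Start with the nitrone, `CC/[CH:6]=[N+:3](/C)[O-:1]`. What does C6 carry? An ethyl group and one hydrogen, and a double bond joins it to N3. N3 carries a methyl group and a formal positive charge, and it is bonded to O1, which carries a formal negative charge and nothing else. Three atoms in a row, C6, N3 and O1, make up the reacting stretch of this molecule, and its two ends are C6 and O1. Now the alkyne, `FC(F)(F)[C:8]#[CH:9]`. Its reacting atoms are C8 and C9, joined by a triple bond. C8 carries the trifluoromethyl group, and C9 carries one hydrogen. Which end meets which? As drawn, C6 bonds to C8, the carbon with the trifluoromethyl group, and O1 bonds to C9, the carbon with the hydrogen. Two bonds form, then: C6-C8 and O1-C9. What becomes of the multiple bonds? C6-N3 drops to a single bond, and C8-C9 drops to a double bond. Does any bond break outright? None does, as drawn. The product, `CC[C@@H:6]1[N:3](C)[O:1][CH:9]=[C:8]1C(F)(F)F`, holds a new five-membered ring of C6, N3, O1, C9 and C8, and it has no formal charges. C6 now bears the ethyl group and a hydrogen and is a stereocentre, drawn with one configuration. C8 bears the trifluoromethyl group, C9 bears its hydrogen, and N3 bears its methyl group. Counted from the separated molecules: electronic energies, gas phase, geometries from B3LYP-D3(BJ)/def2-SVP throughout. Between B3LYP-D3(BJ)/def2-SVP and ωB97M-V/def2-TZVP this step's barrier moves by +5.0 kcal/mol: from 2.3 kcal/mol to 7.3 kcal/mol. That move has a median of +4.8 kcal/mol in its class (194 steps computed alike) and runs from +3.5 kcal/mol to +5.6 kcal/mol in eight of ten: this step lies inside that span. For a next step of this class computed alike: add the class's median to the barrier at B3LYP-D3(BJ)/def2-SVP and allow for 1.3 kcal/mol: so near the sum came to the barrier at ωB97M-V/def2-TZVP in eight of ten or more of these steps. This step's own sum, 7.1 kcal/mol, misses its barrier at ωB97M-V/def2-TZVP by 0.2 kcal/mol: within the allowance.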